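The question: in what ways can `C[S:9][OH:7]` add across the triple bond of `c1ccc(C[C:5]#[CH:1])nc1`, and what does the calculation say about the rival paths?

In the alkyne the triple bond joins C1 and C5. C1 is the terminal carbon and carries one hydrogen of its own. C5 carries a methylene group, and that methylene group is attached to a pyridine ring at the carbon next to the ring nitrogen. In the partner, S9 carries a methyl group and O7, and O7 carries H7. The pyridine ring and the methyl group take no part in the drawn bond changes.

On each path two bonds form and one breaks, and the broken bond is O7-H7 in both. The fork lies in which alkyne carbon takes S9 and which takes H7. The reaction `c1ccc(C[C:5]#[CH:1])nc1.C[S:9][OH:7]>>C[S@@:9](/[CH:1]=[CH:5]/Cc1ccccn1)=[O:7]` forms C1-S9 and C5-H7. In its product, `C[S@:9](=[O:7])/[CH:1]=[CH:5]/Cc1ccccn1`, C1 carries S9 and its own hydrogen, and C5 carries the former H7 and the methylene group. The reaction `c1ccc(C[C:5]#[CH:1])nc1.C[S:9][OH:7]>>C[S@@:9]([C:5](Cc1ccccn1)=[CH2:1])=[O:7]` forms C5-S9 and C1-H7. In its product, `[CH2:1]=[C:5](Cc1ccccn1)[S@:9](C)=[O:7]`, C5 carries S9 and the methylene group, and C1 carries two hydrogens. Both products have a double bond between C1 and C5 as drawn, and O7 is drawn with a double bond to S9.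

Three things are open. How do the changing bonds stand against each other at each transition state? What charges do C1 and C5 carry there? How high is each barrier?

Charges are IAO charges and bond orders are Wiberg bond orders in the IAO basis, at B3LYP-D3(BJ)/def2-SVP. Take the path with S9 on C1. At the transition state of the sulfur at less substituted carbon path, C1-S9 is further along than O7-H7. The same saddle point carries C1 with a charge of -0.22 e at the transition state of the sulfur at less substituted carbon path and C5 with a charge of -0.16 e.

Turn to the path with S9 on C5. O7-H7 and C1-H7 are about equally far along at the transition state of the sulfur at more substituted carbon path. That saddle point carries C1 with a charge of -0.36 e at the transition state of the sulfur at more substituted carbon path and C5 with a charge of -0.03 e.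

Now the energies. Energies are given in electronic energy at ωB97M-V/def2-TZVP//B3LYP-D3(BJ)/def2-SVP in the gas phase and a barrier is counted from the separated molecules, unless something else is named. For the barriers, from the sulfur at less substituted carbon path to the sulfur at more substituted carbon path the barrier in electronic energy above the separated molecules at ωB97M-V/def2-TZVP//B3LYP-D3(BJ)/def2-SVP in the gas phase goes down by 5.1 kcal/mol, from 16.9 kcal/mol to 11.8 kcal/mol. With that gap, the sulfur at more substituted carbon path is favoured over the sulfur at less substituted carbon path, of the paths computed.

Set side by side, the two paths are about the same in the mean share of their change in bond order that the three forming and breaking bonds have made, the charge on S9, the charge on O7, the charge on H7 and the synchronicity, all at the transition state.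

Turning to the two products, the reaction energy in electronic energy between the separate, relaxed molecules of the two sides at ωB97M-V/def2-TZVP//B3LYP-D3(BJ)/def2-SVP in the gas phase on the sulfur at more substituted carbon path, -31.8 kcal/mol, is lower than that on the sulfur at less substituted carbon path, -30.2 kcal/mol.

The same two saddle points also carry a second pair of barriers: the barrier in electronic energy above the separated molecules at B3LYP-D3(BJ)/def2-SVP in the gas phase on the sulfur at more substituted carbon path, 5.4 kcal/mol, is lower than that on the sulfur at less substituted carbon path, 10.8 kcal/mol.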